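The forecaster thought of a chain of three nitrogens meeting a terminal alkyne. The step as drawn is `C/[N:1]=[N+:3](\C)[N-:5]C(=O)C(F)(F)F.c1cncc([C:8]#[CH:9])c1>>C[N:1]1[N:3](C)[N:5](C(=O)C(F)(F)F)[CH:9]=[C:8]1c1cccnc1`. As drawn, from left to right, this step is a 1,3-dipolar cycloaddition of an azimine to an alkyne. Partner A is `C/[N:1]=[N+:3](\C)[N-:5]C(=O)C(F)(F)F`, which bears N1, N3 and N5, and partner B is `[CH:9]#[C:8]c1cccnc1`, which bears C8 and C9.

Start by reading the drawing. In partner A, the three nitrogens stand in a row. N1 carries a methyl group and a double bond to the central N3. N3 has the positive formal charge and a second methyl group. N5 has the negative formal charge and bears the trifluoroacetyl group. In partner B, C8 carries the pyridine ring, and C9 is the terminal carbon with its one hydrogen. Two bonds form, N1-C8 and N5-C9, and they close a ring of five atoms: N1, N3, N5, C9 and C8. In the drawn product, N1-N3 drops to a single bond and C8-C9 drops to a double bond. Every atom of both partners stays in the product, and nothing leaves.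

The forecaster thought the azimine a high-energy dipole and the alkyne unactivated. It reasoned that the acyl group on N5 would steady the dipole, and it reasoned that the barrier would sit above that of a bare azimine. It expected that barrier to stay below those of more stabilised nitrogen dipoles. For the two new bonds, the forecaster reasoned that the trifluoroacetyl group would pull density from N5. The pyridine ring should polarise the alkyne and leave C9 the more electrophilic and more exposed carbon. The forecaster concluded that N5-C9 would be the more advanced bond at the transition state, and it expected N1-C8 to trail at a longer distance. The forecaster pictured both pi systems as only partly disrupted at that point. It inferred that the transition state would sit centrally between the reactants and the ring product.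

Now to the calculation, beginning with the shape of the path. The path runs in one stage, through a saddle point with a single imaginary frequency of 368i cm-1. The first distance to check is the one between the methyl-bearing nitrogen and the aryl-bearing carbon. The optimised structure has an N1-C8 distance of 2.26 Å at the transition state. The forecast of 2.35 Å for N1-C8 came out 0.09 Å too long, which counts as a hit. Across the ring, at the acyl-bearing nitrogen and the terminal carbon, the structure has an N5-C9 distance of 2.04 Å. The forecast of 2.15 Å for N5-C9 came out 0.11 Å too long, which counts as a hit. The closed ring gives the distances to set beside these, with an N1-C8 distance of 1.41 Å at the product end of the path and an N5-C9 distance of 1.42 Å.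

Next comes the question any chemist planning this step asks: how high is the climb? For the energies, energies are given in electronic energy at ωB97M-V/def2-TZVP//B3LYP-D3(BJ)/def2-SVP in the gas phase, unless something else is named, and a barrier is counted from the separated molecules. Keeping the structures of the saddle point and of the minima on both sides as B3LYP-D3(BJ)/def2-SVP gave them, the barrier in electronic energy above the separated molecules in the gas phase is 4.9 kcal/mol at B3LYP-D3(BJ)/def2-SVP, 4.3 kcal/mol at B3LYP-D3(BJ)/6-31G(d), 10.4 kcal/mol at M06-2X/6-311+G(d,p), 13.3 kcal/mol at M06-2X/def2-TZVP and 11.5 kcal/mol at ωB97M-V/def2-TZVP. The blind forecast of 18.0 kcal/mol for the barrier in electronic energy above the separated molecules at ωB97M-V/def2-TZVP//B3LYP-D3(BJ)/def2-SVP in the gas phase came out 6.5 kcal/mol too high.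

What does a surrounding solvent do to that climb? Going from the gas phase to the SMD (solvation model based on density) continuum model of toluene at B3LYP-D3(BJ)/def2-SVP, in electronic energy, raises the barrier, counted from the separated molecules, by 1.5 kcal/mol. Going from the gas phase to the SMD (solvation model based on density) continuum model of acetonitrile at B3LYP-D3(BJ)/def2-SVP, in electronic energy, raises the barrier, counted from the separated molecules, by 4.8 kcal/mol.

And what comes out of closing the ring? The whole step has a reaction energy in electronic energy between the separate, relaxed molecules of the two sides at ωB97M-V/def2-TZVP//B3LYP-D3(BJ)/def2-SVP in the gas phase that comes to -62.1 kcal/mol.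

Turning to the frontier orbitals of the two starting molecules, partner A has the HOMO of partner A at -7.0 eV at B3LYP-D3(BJ)/def2-SVP and the LUMO of partner A at -2.3 eV at B3LYP-D3(BJ)/def2-SVP. Partner B has the HOMO of partner B at -6.9 eV at B3LYP-D3(BJ)/def2-SVP and the LUMO of partner B at -1.5 eV at B3LYP-D3(BJ)/def2-SVP. The gap from the HOMO of partner B to the LUMO of partner A at B3LYP-D3(BJ)/def2-SVP, 4.6 eV, is smaller than the gap from the HOMO of partner A to the LUMO of partner B at B3LYP-D3(BJ)/def2-SVP, 5.5 eV.

That leaves the look of the saddle point itself, and for this the bonding and the electrons need a common measure. Here the charges are IAO charges and the bond orders are of Wiberg's kind, in the IAO basis, at B3LYP-D3(BJ)/def2-SVP. The two new bonds show a bond order of 0.28 for N1-C8 at the transition state and a bond order of 0.37 for N5-C9. The bonds of the starting molecules show a bond order of 1.37 for N1-N3, a bond order of 2.42 for C8-C9 and a bond order of 1.20 for N3-N5. Between the partners, the calculation has a net charge of 0.01 e on partner A at the transition state and a net charge of -0.01 e on partner B at the transition state. Atom by atom, the nitrogen ends carry -0.24 e on N1 at the reactant end of the path and -0.32 e on N5. At the saddle point they carry -0.19 e on N1 at the transition state and -0.23 e on N5. The alkyne carbons carry -0.06 e on C8 at the reactant end of the path and -0.18 e on C9, and at the saddle point -0.05 e on C8 at the transition state and -0.15 e on C9. The motion over the top of the pass divides like this: N1-C8 makes up 40% of the stretching of the two forming bonds in the imaginary mode, and N5-C9 makes up 60% of the stretching of the two forming bonds in the imaginary mode. The saddle point has a synchronicity of 0.84 at the transition state. N1-C8 stands at 26% of its change in bond order at the transition state, and N5-C9 stands at 36% of its change in bond order. The two forming bonds have made 31% of their change in bond order on average. The blind forecast that the transition state would be central does not hold: this is an early transition state.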